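`C[N:7]([SiH3:5])[C:8](c1ccc([N+](=O)[O-])cc1)=[O:2]`

Which bonds change in this step, and what margin does the calculation leave for a further step of its class?

In the reactant, N7 bears a methyl group, a silyl group with three hydrogens on Si5, and the carbonyl carbon C8; C8 bears the carbonyl oxygen O2 and a benzene ring with a nitro group para to C8. The step as drawn is `C[N:7]([SiH3:5])[C:8](c1ccc([N+](=O)[O-])cc1)=[O:2]>>C/[N:7]=[C:8](\c1ccc([N+](=O)[O-])cc1)[O:2][SiH3:5]`. As drawn, from left to right, this step is a 1,3-shift of a silyl group from nitrogen to oxygen.

The left side, `C[N:7]([SiH3:5])[C:8](=[O:2])c1ccc([N+](=O)[O-])cc1`, is an amide whose nitrogen has three neighbours and whose oxygen O2 has one. The right side, `C/[N:7]=[C:8](/[O:2][SiH3:5])c1ccc([N+](=O)[O-])cc1`, is a silyl imidate. The atoms N7, C8 and O2 form the chain along which Si5 shifts, with C8 in the middle. On the product side, Si5-O2 is the new bond, and O2 now bridges C8 and Si5. Si5-N7 is gone, and N7 has two neighbours on that side: the methyl carbon and C8. In the same step, N7-C8 rises to a double bond, and C8-O2 drops to a single bond.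

The energies are electronic, in the gas phase; the geometries come from B3LYP-D3(BJ)/def2-SVP and stay the same at both levels; a reaction energy is the difference between the reactant and the product, each at its lowest located minimum. For this step the calculation gives a reaction energy of 3.5 kcal/mol at B3LYP/def2-SVP and of 4.6 kcal/mol at B3LYP-D3(BJ)/def2-SVP: the reaction energy shifts by +1.1 kcal/mol. For this class (198 counted steps), shifts run from +1.0 kcal/mol to +3.6 kcal/mol in eight cases of ten, with a median of +1.9 kcal/mol; this step is among those counted and lies inside that span. On a further step of the class, add 1.9 kcal/mol to its reaction energy at B3LYP/def2-SVP to estimate the one at B3LYP-D3(BJ)/def2-SVP, give or take 1.7 kcal/mol, as far as that span reaches from the median; the margin tells how well the one level can stand in for the other in this class, not how accurate either is. Applied to this step, the rule turns 3.5 kcal/mol into 5.4 kcal/mol (plus 1.9 kcal/mol); at B3LYP-D3(BJ)/def2-SVP the calculation gives 4.6 kcal/mol, a gap of 0.8 kcal/mol, inside the margin.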